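In `Fc1c(F)c(F)c([C:1]2=[CH:4][CH:7]=[CH:6][C@H:9]2[SiH3:2])c(F)c1F>>Fc1c(F)c(F)c([C:1]2=[CH:9][C@H:6]([SiH3:2])[CH:7]=[CH:4]2)c(F)c1F`, Si2-C6 forms. In the same step, Si2-C9 breaks. The step drawn here, read from left to right, is a [1,5]-sigmatropic shift of a silyl group around a cyclopentadiene ring.

The reactant is a cyclopentadiene: a five-membered carbon ring with two double bonds and one saturated ring carbon. Read around the ring, its atoms are C1, C4, C7, C6 and C9, and C9 closes back onto C1. The saturated carbon of the reactant is C9, which bears the silyl group, Si2 with its three hydrogens, and one hydrogen of its own. C9 has two ring neighbours, and they differ. On one side stands C1, which carries a pentafluorophenyl group and no hydrogen. On the other stands C6, which carries one hydrogen and is the end of the ring double bond C6-C7. The substituent on C1 is a benzene ring with fluorine on all five of its free positions, including the two flanking its link to C1. C4 and C7 each carry one hydrogen.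

In the product, the silyl group stands on C6, the neighbour of C9 that bears no aryl group. C6 is now the saturated ring carbon and a stereocentre, as C9 was in the reactant, and it keeps its hydrogen beside the silicon. The silicon was attached to a carbon bonded directly to C1. In the product, C9 stands between the silyl-bearing carbon and C1.

The double bonds of the ring change places in the same step. C6-C7 drops to a single bond, and C4-C1 drops to a single bond. C9-C1 rises to a double bond, and C7-C4 rises to a double bond. The product is again a cyclopentadiene with the same five ring atoms, and the pentafluorophenyl group remains on C1. It is an isomer of the reactant, and the two differ in which ring carbon holds the silicon.

Energies are electronic, at B3LYP-D3(BJ)/def2-SVP in the gas phase, counted from the minimum at the reactant end of the path; how far a bond has come means the share made of its change in Wiberg bond order between the path's two ends. The step has a barrier of 14.8 kcal/mol and a reaction energy of +2.2 kcal/mol. The saddle point in numbers: Si2-C6 2.16 Å (bond order 0.42) and Si2-C9 2.16 Å (bond order 0.42). At the saddle point the two forming and breaking bonds have come 50% of their way on the mean; its class, 152 steps computed alike, has a median of 51%, with eight of ten from 49% to 54%: this step lies at the lower edge of that span, within a point of its end. Cut in two at their median reaction energy, +1.4 kcal/mol, these steps part so: the half with the lower reaction energies has its saddle points at a median of 50%, the other half at 52%: in this class the bonds have come less far at the saddle points of the steps with the lower reaction energies; this step is of the half with the higher reaction energies. Three classes, computed alike and ordered by their median reaction energies, each with that median and, behind it, the median of how far the bonds have come at its saddle points: 149 steps of the kind a 1,3-dipolar cycloaddition of a nitrile imine to an alkyne: -107.9 kcal/mol, 15%; 90 steps of the kind a Wolff rearrangement: -23.2 kcal/mol, 40%; this step's own class, 152 steps: +1.4 kcal/mol, 51%. Eight of ten or more of the steps of this step's class keep within 3 points of its median; allow for as much on a next step of the class; less far the lower that next step's reaction energy. At the more reliable ωB97M-V/def2-TZVP the median reaction energy for the Wolff rearrangement would be about -33 kcal/mol in place of -23.2 kcal/mol.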